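`C[C:1](O)=[O:9].[H]/N=[C:4](\N)[N:5](C)N`

Which bonds have to be made and which broken among C1, O9, C4 and N5? Read them off the reaction as drawn: `C[C:1](O)=[O:9].[H]/N=[C:4](\N)[N:5](C)N>>[H]/N=[C:4](\N)[O:9][C:1](C)(O)[N:5](C)N`. A class means here the same pattern of bonds that form, break or change their order, between the same elements; its members are steps of two public data sets, computed anew.

Start on the left. What is the first molecule? It is acetic acid, `C[C:1](=[O:9])O`. Its carbonyl carbon C1 bears a methyl group and a hydroxyl group, and its double bond goes to O9. The second molecule, `[H]/N=[C:4](\N)[N:5](C)N`, has a carbon, C4, with three nitrogens on it: an imine nitrogen that carries one hydrogen, an amino group, and N5. And what does N5 carry? Besides C4, it bears a methyl group and an amino group of its own, so this nitrogen is bonded to a second nitrogen.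

Now the changes. Two bonds form: N5-C1 and C4-O9. One bond breaks: N5-C4. In the same step, C1-O9 drops to a single bond. Which atoms change partners, then? N5 leaves C4 for C1, while O9 keeps C1 and takes on C4 as well. No hydrogen changes its place: the hydroxyl group stays on C1, and the imine and amino groups keep theirs.

What shape do the reacting atoms take on the way? At the saddle point, C1, O9, C4 and N5 form a ring of four atoms, in that order round the ring.

What is new in the product, `[H]/N=[C:4](\N)[O:9][C:1](C)(O)[N:5](C)N`? O9 now bridges two carbons. C1 bears four single bonds, to its methyl group, its hydroxyl group, O9 and N5, and C4 bears O9 in the place of N5.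

The geometries come from B3LYP-D3(BJ)/def2-SVP; the barriers, electronic energies in the gas phase, count from the separated molecules. This step's barrier is 39.6 kcal/mol at M06-2X/def2-TZVP and 38.7 kcal/mol at ωB97M-V/def2-TZVP: it moves by -0.9 kcal/mol. Its class, 121 steps computed alike, has a median of -1.0 kcal/mol for that change, with eight of ten from -2.4 kcal/mol to -0.1 kcal/mol: this step lies inside that span. In eight of ten or more of these steps the class's median, added to the barrier at M06-2X/def2-TZVP, gave the barrier at ωB97M-V/def2-TZVP to within 1.4 kcal/mol: on a next step of the class computed alike allow for that much. On this step itself 39.6 kcal/mol with the median added gives 38.6 kcal/mol, 0.1 kcal/mol from the 38.7 kcal/mol at ωB97M-V/def2-TZVP: within that allowance; with nothing added the two barriers lie 0.9 kcal/mol apart; this step is itself among the 121 steps counted.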